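Question: which bonds change in the rearrangement `COC[C:1]([CH2:7][O:9][CH:2]=[CH2:5])=[CH2:3]>>COC[C:1](=[CH2:7])[CH2:3][CH2:5][CH:2]=[O:9]`, and how high is the barrier of this step?

The ring in which the bonds change has six atoms at the transition state, C5, C2, O9, C7, C1 and C3, and its shape is a chair. The reactant as drawn shows where these atoms come from. C5 is the methylene end of the vinyl group and is double-bonded to C2. C2 carries O9, the ether oxygen. O9 is joined to the methylene carbon C7, C7 is joined to C1, and C1 carries a double bond to a second methylene end, C3. The remaining substituent on C1 is the methoxymethyl group, which keeps its bonds through the step. C5 and C3 are the two ends of this six-atom chain, and in the reactant they share no bond.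

The product says what becomes of them. C5-C3 forms, a new carbon-carbon bond between the two methylene ends. O9-C7 breaks, which parts the ether oxygen from C7. C2-O9 rises to a double bond, so C2 and O9 become the aldehyde group. C7-C1 rises to a double bond, and C7 is now a methylene end of the alkene. C5-C2 drops to a single bond, and C1-C3 drops to a single bond. One bond forms, one breaks and four change order, all in the same step. Each side as drawn has two double bonds: in the reactant both join carbon to carbon, and in the product one joins carbon to carbon and the other joins carbon to oxygen. The product chain runs from C7 over C1, C3 and C5 to C2 and O9. No hydrogen moves, and reactant and product are isomers.

Energies are electronic, at B3LYP-D3(BJ)/def2-SVP; the barrier is counted from the minimum at the reactant end of the path; each number in a solvent rests on single points at the gas-phase geometries and is set against the gas phase; 0.5 kcal/mol or less counts as about the same. The calculation gives this rearrangement a barrier of 26.3 kcal/mol in the gas phase. In acetonitrile the conductor-like model lowers the barrier by 0.6 kcal/mol and SMD lowers it by 0.6 kcal/mol. In toluene the conductor-like model lowers the barrier by 0.4 kcal/mol and SMD lowers it by 0.6 kcal/mol: the first counts as about the same as in the gas phase. Acetonitrile and toluene leave the barrier about where the other does, 0.2 kcal/mol apart, both in the conductor-like model. The charges are IAO charges. The labelled atoms are the six-atom chain of the reactant as drawn, from C5 through C2, O9, C7 and C1 to C3, and the bonds that change at them are C5-C3, O9-C7, C2-O9, C7-C1, C5-C2 and C1-C3. The labelled atoms bear 0.15 e more charge, whatever its sign, at the transition state than at the reactant end of the path. In every 100 steps computed alike whose labelled atoms bear over 0.10 e more charge, signs aside, at the transition state, acetonitrile in the conductor-like model lowers the barrier in 73, raises it in 7 and leaves it about the same in 20: this step belongs to the 73 with the lower barrier; in SMD acetonitrile lowers this step's barrier.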